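`c1csc([C:2]#[N+:5][O-:4])c1.CO[C:7]#[C:6]C`

We start with the ring, five atoms on the board: C2, N5, O4, C7 and C6. The reaction as drawn is `c1csc([C:2]#[N+:5][O-:4])c1.CO[C:7]#[C:6]C>>CO[c:7]1[o:4][n:5][c:2](-c2cccs2)[c:6]1C`. The step drawn here, read from left to right, is a 1,3-dipolar cycloaddition of a nitrile oxide to an alkyne. Partner A is `[O-:4][N+:5]#[C:2]c1cccs1`, which bears C2, O4 and N5, and partner B is `C[C:6]#[C:7]OC`, which bears C6 and C7.

Reading the drawing, we see C2 joined to the thiophene ring, C6 carrying a methyl group and C7 carrying a methoxy group. Two bonds form, C2-C6 and O4-C7, and both close the new ring. The drawing leaves the details of the step open, so let us put our questions on the board. How long are the two new bonds at the transition state? How far has each come, and does one change ahead of the other? Which partner gives electrons? What does it cost to bend each partner into shape? How high is the climb, and where does the step end?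

We take the lengths now. The optimised saddle point has C2-C6 at 2.25 Å and O4-C7 at 2.45 Å at the transition state. For comparison, we have C2-C6 at 1.44 Å at the product end of the path and O4-C7 at 1.34 Å.

To say how far a bond has come, we need a convention: by bond order is meant the Wiberg bond order in the IAO basis, by charge the IAO charge, at B3LYP-D3(BJ)/def2-SVP. C2-C6 stands at 20% of its change in bond order at the transition state, and O4-C7 stands at 13% of its change in bond order. The two forming bonds have made 17% of their change in bond order on average, and the transition state is early. Now we turn to the bonds already on the board, N5-O4, C2-N5 and C6-C7. The saddle point carries a bond order of 1.39 for N5-O4 at the transition state, a bond order of 2.06 for C2-N5 and a bond order of 2.42 for C6-C7.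

What of the sequence along the path? Along the path C2-C6 changes before O4-C7, and the path has a single stage.

Now the electrons. Partner B has given up 0.08 e of charge at the transition state, and partner A has taken up 0.08 e of charge at the transition state. Turning to the frontier orbitals, the gap from the HOMO of partner A to the LUMO of partner B at B3LYP-D3(BJ)/def2-SVP, 7.8 eV, is larger than the gap from the HOMO of partner B to the LUMO of partner A at B3LYP-D3(BJ)/def2-SVP, 4.4 eV.

Bending comes next, and for the energies we fix our ground rules: the level is PBE0-D3(BJ)/def2-SVP//B3LYP-D3(BJ)/def2-SVP in the gas phase, the energies are given in free energy (harmonic, 1 atm) and a barrier is counted from the separated molecules, unless something else is named. The electronic distortion energy of partner B at B3LYP-D3(BJ)/def2-SVP in the gas phase, 8.6 kcal/mol, is smaller than that of partner A, 17.8 kcal/mol. The two bent partners meet with an electronic interaction energy of -16.6 kcal/mol between the two distorted partners at the transition state at B3LYP-D3(BJ)/def2-SVP in the gas phase.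

The climb comes out as a barrier of 25.1 kcal/mol at PBE0-D3(BJ)/def2-SVP//B3LYP-D3(BJ)/def2-SVP in the gas phase, in free energy (harmonic, 1 atm), above the separated molecules. The step ends with a -76.4 kcal/mol reaction energy at PBE0-D3(BJ)/def2-SVP//B3LYP-D3(BJ)/def2-SVP in the gas phase, in free energy (harmonic, 1 atm), between the separate, relaxed molecules of the two sides.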